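Student: Can you walk me through what happens when these two molecules react?

Tutor: Gladly. We start from the drawing: `Clc1ccccc1[N:2]=[N+:7]=[N-:4].C/[CH:3]=[CH:8]/C=O>>C[C@@H:3]1[N:2](c2ccccc2Cl)[N:7]=[N:4][C@H:8]1C=O`. On the left stands the azide `[N-:4]=[N+:7]=[N:2]c1ccccc1Cl`, with the alkene `C/[CH:3]=[CH:8]/C=O` as its partner. In the azide, N2 is the nitrogen bonded to the benzene ring, and the ring carbon next to that one carries a chlorine atom. N7 is the central nitrogen with a formal positive charge, and N4 is the terminal nitrogen with a formal negative charge. In the alkene, C3 carries a methyl group and C8 carries the aldehyde group, and each of these two carbons also holds one hydrogen. C3-C8 is the double bond.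

As drawn, from left to right, this step is a 1,3-dipolar cycloaddition of an azide to an alkene.

Two bonds form: N2-C3 joins the azide's substituted nitrogen to the methyl-bearing carbon, and N4-C8 joins the terminal nitrogen to the carbon that holds the aldehyde group. C3-C8 drops to a single bond. N2-N7 drops to a single bond. In the drawn product, N2, N7, N4, C8 and C3 make up a ring of five atoms, with the chlorinated benzene ring on N2, the methyl group on C3 and the aldehyde group on C8. The transition state in the calculation is s-cis at the carbonyl group on C8, and there the reacting atoms form a ring of five atoms.

For the numbers ahead, unless the sentence names something else, read every energy as electronic energy at B3LYP-D3(BJ)/def2-SVP in the gas phase and every barrier as measured from the complex of the two partners. Charges are IAO charges and bond orders are Wiberg bond orders in the IAO basis.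

Look at N2-C3 and N4-C8 on the computed path: once 1% of the stretch of the path in which the bonds change lies behind, the electronic energy at B3LYP-D3(BJ)/def2-SVP in the gas phase has come to 7.4 kcal/mol above the complex of the two partners; N2-C3 measures 2.51 Å (bond order 0.06), N4-C8 measures 2.70 Å (0.04). The path has a single stage.

Where does the transition state lie? The transition state comes at 46% of the stretch of the path in which the bonds change. How far have the bond changes come by then? Judged by how far the bond changes have come at the transition state, 37% on average (under 40% early, over 60% late), the transition state is early; the per cent of the stretch says where it lies on the way, which is another measure. Which distances do N2-C3 and N4-C8 have at that point? Once 46% of the stretch of the path in which the bonds change lies behind, the electronic energy at B3LYP-D3(BJ)/def2-SVP in the gas phase has come to 16.9 kcal/mol above the complex of the two partners; N2-C3 measures 2.05 Å (bond order 0.37), N4-C8 measures 2.21 Å (0.33). At 46% of that stretch the path is not yet at its end: the energy there lies 31.9 kcal/mol above the minimum at the product end of the path. The calculation gives a reaction energy of -15.0 kcal/mol at B3LYP-D3(BJ)/def2-SVP in the gas phase, in electronic energy, between the minima at the two ends of the path.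

How high is the barrier of this step? The path itself has a barrier of 16.9 kcal/mol at B3LYP-D3(BJ)/def2-SVP in the gas phase, in electronic energy, above the complex of the two partners. Beside it stands a barrier of 20.0 kcal/mol at ωB97M-V/def2-TZVP//B3LYP-D3(BJ)/def2-SVP in the gas phase, in electronic energy, above the complex of the two partners.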